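What happens to the bonds in this cyclopropane rearrangement, and how large is its barrier?

Start with the drawing: `[H]/[N:4]=[C:2](\C)C1[CH2:7][CH:3]1[NH2:8]>>[H]/[N:8]=[CH:3]/C1[C:2](C)([NH2:4])[CH2:7]1`. The reactant `[H]/[N:4]=[C:2](\C)C1[CH2:7][CH:3]1[NH2:8]` is a cyclopropane with substituents on two neighbouring ring carbons. C3 is a ring carbon with one hydrogen, and it carries the amino group of N8, one of whose hydrogens is H8. The neighbouring ring carbon, which has no label, carries C2, the carbon of an imine: C2 holds a methyl group and a double bond to N4, and N4 holds one hydrogen. C7 is the ring methylene, bonded to C3 and to the unlabelled carbon.

What changes in this step is this: a carbon-carbon bond forms, a hydrogen-nitrogen bond forms, a carbon-carbon bond breaks, a hydrogen-nitrogen bond breaks, a carbon-nitrogen single bond becomes a double bond and a carbon-nitrogen double bond becomes a single bond; the class of this step holds steps that start from one molecule, taken from two public data sets and computed anew, that share one pattern of such changes with it. The sorting looks at the changing bonds and at which of them share an atom, at nothing beyond in the molecule; the members hold up to 10 non-hydrogen atoms.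

On the ring side, C3-C7 breaks and C7-C2 forms, which closes a new three-membered ring of C7, C2 and the unlabelled carbon. On the nitrogen side, N8-H8 breaks and N4-H8 forms, both on the same hydrogen. C3-N8 rises to a double bond and C2-N4 drops to a single bond. The product `[H]/[N:8]=[CH:3]/C1[CH2:7][C:2]1(C)[NH2:4]` has C2 in the ring, bearing the methyl group and the amino group of N4, and C3 outside the ring as the carbon of a new imine with N8.

Both barriers count from the minimum at the reactant end of the path, at B3LYP-D3(BJ)/def2-SVP in the gas phase, with geometries and harmonic frequencies of that level; in this class one molecule passes through the saddle point. At absolute zero the vibrations still hold energy, the zero-point energy; its change up to the saddle point corrects the electronic barrier. A correction of -5.2 kcal/mol leads from this step's barrier of 44.9 kcal/mol in electronic energy to 39.7 kcal/mol with zero-point energy. 39 of this class's steps give a median correction of -3.5 kcal/mol; their middle four fifths span -4.8 kcal/mol to -2.6 kcal/mol; the step told here lies under that range. The rule to carry over: electronic barrier less 3.5 kcal/mol gives the barrier with zero-point energy, within 1.3 kcal/mol for at least four in five counted steps. On this step the rule predicts 41.4 kcal/mol, the calculation finds 39.7 kcal/mol, 1.7 kcal/mol away, outside the margin. With the geometries unchanged, a better level, ωB97M-V/def2-TZVP, gives this step an electronic barrier of 53.5 kcal/mol.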